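`CCC[CH2:7][OH:4].CC(C)[N:5]=[CH2:9]`

The bonds to make and break run between the named atoms H7, H4, C7, C9, O4 and N5 in `CCC[CH2:7][OH:4].CC(C)[N:5]=[CH2:9]>>CCC[CH:7]=[O:4].CC(C)[NH:5][CH3:9]`. The step drawn here, read from left to right, is an uncatalysed transfer of two hydrogens from an alcohol to an imine. The alcohol `CCC[CH2:7][OH:4]` is a straight chain of four carbons with O4 on its end carbon C7. O4 carries H4, and C7 carries H7 and a second hydrogen. The imine `[CH2:9]=[N:5]C(C)C` has a double bond between N5 and the methylene end C9, with an isopropyl group on N5. H7-C7 breaks and H7-C9 forms, which puts H7 on the imine carbon. O4-H4 breaks and H4-N5 forms, which puts H4 on the imine nitrogen. C7-O4 rises to a double bond. C9-N5 drops to a single bond. One product is the aldehyde `CCC[CH:7]=[O:4]`, butanal, where C7 bears a propyl chain and a single hydrogen. The other is the amine `[CH3:9][NH:5]C(C)C`, where N5 bears a methyl group, the isopropyl group and the former H4. The geometries are those optimised in the gas phase, and a solvent model enters by single-point energies on them; barriers are heights above the separated molecules; barriers are told in electronic energy, at B3LYP-D3(BJ)/def2-SVP. In the gas phase this step's barrier is 17.5 kcal/mol; in a conductor-like polarizable continuum model of toluene it is 18.2 kcal/mol; the shift with the change of medium is +0.7 kcal/mol. Taking the 167 counted steps of the class together, the shifts centre on a median of +0.8 kcal/mol, with eight of ten inside +0.4 kcal/mol to +1.1 kcal/mol; this step belongs to those counted and lies within that span. Turning to a further step of this class, add 0.8 kcal/mol to the value in the gas phase, and the result estimates that step's barrier in the conductor-like model of toluene, in most cases within 0.4 kcal/mol (so far does the span reach from its median); the margin is on the shift alone, not on how true the continuum model is. On the present step 17.5 kcal/mol plus 0.8 kcal/mol comes out at 18.3 kcal/mol; the calculation in the conductor-like model of toluene gives 18.2 kcal/mol, and that leaves 0.1 kcal/mol, inside the margin; with nothing added the gap would be 0.7 kcal/mol.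

How often such an estimate holds was counted on some computed cases of the class; for further cases it may hold less often.

B3LYP-D3(BJ)/def2-SVP puts this step's gas-phase barrier too low: on the same geometries ωB97M-V/def2-TZVP gives 28.3 kcal/mol.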